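The chloro member is `C[C:4]1(C)[S:8][CH:9]=[CH:1][CH:7]=[C:5]1Cl>>C[C:4](C)=[C:5](Cl)/[CH:7]=[CH:1]\[CH:9]=[S:8]`, and the hydrogen member is `C[C:4]1(C)[CH:5]=[CH:7][CH:1]=[CH:9][S:8]1>>C[C:4](C)=[CH:5]/[CH:7]=[CH:1]\[CH:9]=[S:8]`. Taken from left to right as drawn, the one reaction is a six-electron ring opening of a 2H-thiopyran, in which the bond from sulfur to the saturated ring carbon breaks, to an open-chain thiocarbonyl compound with a cis middle double bond and so is the other.

Both reactions share one skeleton. On the left-hand side stands a six-membered ring of five carbons and sulfur S8, in which C4 carries two methyl groups and is bonded to S8, and double bonds join C9 to C1 and C7 to C5. On the right-hand side stands an open chain in which C4 and S8 occupy the opposite ends of the sequence C4, C5, C7, C1, C9, S8. The bond changes are the same in both reactions. S8-C4 breaks. S8-C9, C4-C5 and C7-C1 each rise to a double bond, and C5-C7 and C1-C9 each drop to a single bond. The one group that differs sits on C5: the chloro member has a chlorine atom there and the hydrogen member a hydrogen atom, on both sides of each reaction. C5 is itself an atom whose bonds change, and it is bonded to C4, one end of the breaking bond.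

The four numbers rest on the structures optimised in the gas phase; a reaction energy is, for both members, the difference between the reactant and the product, each at its lowest located minimum, left-hand side subtracted from right-hand side; lower means further towards the negative; at 1.0 kcal/mol or less apart, two reaction energies are too close to call; neither the kind of energy nor the level changes: each number is an electronic reaction energy at B3LYP-D3(BJ)/def2-SVP. The chloro member has a reaction energy of 16.2 kcal/mol in the gas phase, the hydrogen member one of 10.9 kcal/mol; the hydrogen member's reaction energy is the lower of the two, by 5.3 kcal/mol. The reaction energies in a conductor-like polarizable continuum model of acetonitrile are 14.9 kcal/mol (the chloro member) and 8.2 kcal/mol (the hydrogen member); the two differ by 6.7 kcal/mol, with the hydrogen member the lower. The hydrogen member's reaction energy less the chloro member's equals the energy of an exchange on paper, in which the hydrogen member's reaction runs forwards and the chloro member's backwards. The step from the gas phase to the conductor-like model of acetonitrile changes the reaction energy of the chloro member by -1.3 kcal/mol and that of the hydrogen member by -2.7 kcal/mol; the difference reads -5.3 kcal/mol in the gas phase and -6.7 kcal/mol in the conductor-like model of acetonitrile and so changes by 1.4 kcal/mol. From 205 reactions of this class 222 pairs were formed and counted: a pair's difference changes by a median of 0.6 kcal/mol, against 1.5 kcal/mol for a reaction energy alone, both as sizes; in eight pairs out of ten the change is 1.3 kcal/mol or less; a lower member is named in the gas phase in 181 pairs; in the conductor-like model of acetonitrile that member stays lower in 173, gives way in none, and the call is too close in 8; this pair is part of that count. If the pair is a new one of this class, take the difference as it stands in the gas phase and use that value in the conductor-like model of acetonitrile: eight pairs out of ten stay within 1.3 kcal/mol; of the 181 ranked pairs the ranking survives in 173; one reaction energy alone shifts by 1.5 kcal/mol in the median, at least double the 0.6 kcal/mol of a difference; whether the continuum model is right in itself, these counts do not say. Carried over unchanged, this pair's difference would be off by 1.4 kcal/mol, outside the 1.3 kcal/mol allowed; in the gas phase as in the conductor-like model of acetonitrile, the lower reaction energy belongs to the hydrogen member.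

How often such an estimate holds was counted on some computed cases of the class; for further cases it may hold less often.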